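The question is which bonds change in the step `[H]/N=[CH:4]\C.N/[CH:9]=[N:5]\O>>[H]/N=[C:4](\C)[C@H:9](N)[NH:5]O`, and how far and which way its barrier is corrected between two kinds of energy. The imine `[H]/N=[CH:4]\C` has a methyl group and the hydrogen H4 on C4, and C4 is double-bonded to a nitrogen that carries a hydrogen of its own. The other molecule, `N/[CH:9]=[N:5]\O`, has an amino group and a hydrogen on C9, and C9 is double-bonded to N5, which carries a hydroxyl group. The bonds that change in this step: a carbon-carbon bond forms, a hydrogen-nitrogen bond forms, a carbon-hydrogen bond breaks and a carbon-nitrogen double bond becomes a single bond; the members of its class, steps that start from two molecules, drawn from a public data set and recomputed here, share this pattern. Membership goes by the changing bonds and by which of them share an atom, not by what else the molecules bear; the largest member has 10 non-hydrogen atoms. Here C4-C9 forms and joins the two molecules. In the same step C4-H4 breaks and H4-N5 forms, which hands the hydrogen from the imine carbon to the nitrogen bearing the hydroxyl group. C9-N5 drops to a single bond. At the saddle point the reacting atoms C4, H4, N5 and C9 form a ring of four atoms. In the product `[H]/N=[C:4](\C)[C@H:9](N)[NH:5]O`, C4 bears C9 where it bore H4; C9 is a stereocentre carrying its amino group, its hydrogen, N5 and C4; and N5 carries the hydroxyl group, the former H4 and C9. Measured from the separated molecules, the two barriers share one level, B3LYP-D3(BJ)/def2-SVP in the gas phase, which also gave geometries and harmonic frequencies; in this class two molecules meet at the saddle point. The energy that vibrations keep at absolute zero, the zero-point energy, differs between starting point and saddle point: that difference is added to the electronic barrier. In electronic energy the barrier is 61.1 kcal/mol, with zero-point energy 60.6 kcal/mol: this step's correction comes to -0.5 kcal/mol. -1.8 kcal/mol is the median correction over 75 of the class's steps, and -2.5 kcal/mol to -0.5 kcal/mol holds four in five of them; the step told here lies at the upper end of that range. Taking 1.8 kcal/mol off the electronic barrier of each of these steps gave the one with zero-point energy to within 1.3 kcal/mol in at least four cases in five: the margin to keep. Tried on this step: 61.1 kcal/mol with 1.8 kcal/mol taken off comes to 59.3 kcal/mol; the calculation gives 60.6 kcal/mol: 1.3 kcal/mol off, inside the margin.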